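`COC(=O)C[N:2]=[N+:4]=[N-:3].C[C:9](CO)=[CH2:1]`

The structures as drawn already define what has to be examined in this case. In the azide, N2 carries a methylene group that links it to a methyl ester, N4 is the central nitrogen and N3 the terminal one. In the alkene, C1 is a methylene end, while C9 carries a methyl group and a hydroxymethyl group. The reaction as drawn is `COC(=O)C[N:2]=[N+:4]=[N-:3].C[C:9](CO)=[CH2:1]>>COC(=O)C[N:2]1[N:4]=[N:3][C@:9](C)(CO)[CH2:1]1`. As drawn, from left to right, this step is a 1,3-dipolar cycloaddition of an azide to an alkene.

Two new bonds form, N2-C1 and N3-C9, so the substituted nitrogen of the azide joins the methylene end of the alkene and the terminal nitrogen joins the carbon with the two substituents. C1-C9 drops to a single bond, and N2-N4 drops to a single bond. The product drawn on the right is a ring of five atoms, N2, N4, N3, C9 and C1, with N4 and N3 joined by a double bond.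

The saddle point and the minima on both sides were optimised at B3LYP-D3(BJ)/def2-SVP in the gas phase. At the saddle point, the reacting atoms form a ring of five atoms. Every other level discussed here is a single point on those geometries, and the discussion covers these levels and this one saddle point, nothing more. How high is the barrier at the level of the geometry? What does each other level give for the same saddle point? What reaction energy does each level assign to the step? And how far does each barrier stand from the one at the geometry's own level?

Unless the sentence names something else, read every energy as electronic energy at B3LYP-D3(BJ)/def2-SVP in the gas phase and every barrier as measured from the separated molecules. The reference figure for this step is a 10.9 kcal/mol barrier in electronic energy above the separated molecules at B3LYP-D3(BJ)/def2-SVP in the gas phase. The first of the single points yields an 18.4 kcal/mol barrier in electronic energy above the separated molecules at B3LYP/6-31G(d)//B3LYP-D3(BJ)/def2-SVP in the gas phase. The calculation next has a 16.1 kcal/mol barrier in electronic energy above the separated molecules at PBE0-D3(BJ)/def2-TZVP//B3LYP-D3(BJ)/def2-SVP in the gas phase. Then comes a 21.8 kcal/mol barrier in electronic energy above the separated molecules at M06-2X/def2-TZVP//B3LYP-D3(BJ)/def2-SVP in the gas phase. The set closes with a 15.7 kcal/mol barrier in electronic energy above the separated molecules at ωB97X-D/def2-SVP//B3LYP-D3(BJ)/def2-SVP in the gas phase.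

Now the two ends of the step, the separated azide and alkene on one side and the ring on the other. The reference figure here is a reaction energy that comes to -35.5 kcal/mol in electronic energy between the separate, relaxed molecules of the two sides at B3LYP-D3(BJ)/def2-SVP in the gas phase. The first single point yields a reaction energy that comes to -28.8 kcal/mol in electronic energy between the separate, relaxed molecules of the two sides at B3LYP/6-31G(d)//B3LYP-D3(BJ)/def2-SVP in the gas phase. Next stands a reaction energy that comes to -35.8 kcal/mol in electronic energy between the separate, relaxed molecules of the two sides at PBE0-D3(BJ)/def2-TZVP//B3LYP-D3(BJ)/def2-SVP in the gas phase. Then comes a reaction energy that comes to -33.6 kcal/mol in electronic energy between the separate, relaxed molecules of the two sides at M06-2X/def2-TZVP//B3LYP-D3(BJ)/def2-SVP in the gas phase. The set closes with a reaction energy that comes to -41.8 kcal/mol in electronic energy between the separate, relaxed molecules of the two sides at ωB97X-D/def2-SVP//B3LYP-D3(BJ)/def2-SVP in the gas phase.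

That leaves the barriers, each set against the geometry's own level and taken in the same order. Going from B3LYP-D3(BJ)/def2-SVP to B3LYP/6-31G(d)//B3LYP-D3(BJ)/def2-SVP, in electronic energy in the gas phase, raises the barrier, counted from the separated molecules, by 7.5 kcal/mol. Next, going from B3LYP-D3(BJ)/def2-SVP to PBE0-D3(BJ)/def2-TZVP//B3LYP-D3(BJ)/def2-SVP, in electronic energy in the gas phase, raises the barrier, counted from the separated molecules, by 5.2 kcal/mol. Then, going from B3LYP-D3(BJ)/def2-SVP to M06-2X/def2-TZVP//B3LYP-D3(BJ)/def2-SVP, in electronic energy in the gas phase, raises the barrier, counted from the separated molecules, by 10.9 kcal/mol. Finally, going from B3LYP-D3(BJ)/def2-SVP to ωB97X-D/def2-SVP//B3LYP-D3(BJ)/def2-SVP, in electronic energy in the gas phase, raises the barrier, counted from the separated molecules, by 4.8 kcal/mol.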